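`CC(C)(C)/[CH:3]=[CH:4]/[CH2:1][N:6]=[N+:7]=[N-:5]>>CC(C)(C)[C@@H:3]([CH:4]=[CH2:1])[N:5]=[N+:7]=[N-:6]`

`FC(F)(F)c1cccc(/[CH:3]=[CH:4]/[CH2:1][N:6]=[N+:7]=[N-:5])c1>>FC(F)(F)c1cccc([C@@H:3]([N:5]=[N+:7]=[N-:6])[CH:4]=[CH2:1])c1`

The two reactions drawn here belong to one class: read from left to right, each is a [3,3]-sigmatropic shift of an allylic azide (Winstein rearrangement).

Same in both, the tert-butyl member and the 3-(trifluoromethyl)phenyl member: the reactant is a three-carbon allyl unit carrying an azide. C1 is a methylene end bonded to C4 and to N6, C4 and C3 are joined by a trans double bond, and the azide runs N6, N7, N5, with N5 as its free terminal nitrogen. The bond changes as drawn are also shared. N5-C3 forms and N6-C1 breaks, so the azide leaves one end of the allyl unit and is attached at the other end through its former free terminus. C1-C4 rises to a double bond and C4-C3 drops to a single bond. N7 stays the central nitrogen, bonded to N5 and N6 on both sides of the arrow.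

The one group that is changed sits on C3, the atom that gains the bond to N5. In the tert-butyl member, C3 carries a tert-butyl group, bonded through its quaternary carbon. In the 3-(trifluoromethyl)phenyl member, C3 carries a benzene ring, bonded through a ring carbon, and the trifluoromethyl group stands on the ring meta to that carbon. Each product has C3 as a stereocentre carrying hydrogen, the azide through N5, the member's group and C4, while C4 and C1 form a terminal vinyl group.

Either member's barrier starts from the reactant at its lowest located minimum; which barrier is the lower is said only for gaps over 1.0 kcal/mol; each structure is the one optimised at B3LYP-D3(BJ)/def2-SVP, whatever the level of its energy; the kind of energy and the medium stay the same throughout: electronic energy, in the gas phase.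

The barriers at B3LYP-D3(BJ)/def2-SVP are 23.5 kcal/mol for the tert-butyl member and 25.6 kcal/mol for the 3-(trifluoromethyl)phenyl member, a gap of 2.1 kcal/mol with the tert-butyl member as the lower.

At B3LYP-D3(BJ)/def2-TZVP the barrier is 22.0 kcal/mol for the tert-butyl member and 23.2 kcal/mol for the 3-(trifluoromethyl)phenyl member: the two lie 1.2 kcal/mol apart, and the tert-butyl member has the lower barrier.

Between B3LYP-D3(BJ)/def2-SVP and B3LYP-D3(BJ)/def2-TZVP the two barriers move by -1.5 kcal/mol (the tert-butyl member) and -2.4 kcal/mol (the 3-(trifluoromethyl)phenyl member); the gap between the two, counted as the 3-(trifluoromethyl)phenyl member's barrier less the tert-butyl member's, changes from +2.1 kcal/mol to +1.2 kcal/mol, by 0.9 kcal/mol.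

Over 106 counted pairs, made of 82 reactions of this class, a single barrier moves by a median of 2.3 kcal/mol, the gap of a pair by a median of 0.4 kcal/mol, signs left aside; eight of ten gaps stay within 0.9 kcal/mol; counted over the 92 pairs whose gap is called at B3LYP-D3(BJ)/def2-SVP: the same order at B3LYP-D3(BJ)/def2-TZVP in 86, the other order in none, too close to call in 6; this pair is one of those counted.

For a further pair of this class, take the gap at B3LYP-D3(BJ)/def2-SVP as the estimate of the gap at B3LYP-D3(BJ)/def2-TZVP, usually to within 0.9 kcal/mol; a single barrier is another matter: its median move, 2.3 kcal/mol, is at least twice the gap's, 0.4 kcal/mol; how true either level is lies outside these numbers.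

With 0.9 kcal/mol, the move of this pair's gap lies within the allowance of 0.9 kcal/mol; and the order stands: the lower barrier is the tert-butyl member's at B3LYP-D3(BJ)/def2-SVP and at B3LYP-D3(BJ)/def2-TZVP.

How often such an estimate holds was counted on some computed cases of the class; for further cases it may hold less often.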